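The groups on and next to the reacting atoms stand in the drawing itself: `CO[C:7]1=[CH:1][C@:9](C)([C:5](C)=O)[CH:2]=[CH:3]1>>CO[C:7]1=[CH:3][CH:2]=[C:9](C)[C@H:1]1[C:5](C)=O`. The step drawn here, read from left to right, is a [1,5]-sigmatropic shift of an acyl group around a cyclopentadiene ring. In the reactant `CO[C:7]1=[CH:1][C@:9](C)([C:5](C)=O)[CH:2]=[CH:3]1`, all five ring atoms are carbon. C9 is the one saturated ring atom, drawn as a stereocentre: it carries a methyl group and an acetyl group, whose carbonyl carbon is C5. C9 has two ring neighbours, C1 and C2, and each of these bears one hydrogen. C1 is double-bonded to C7, and C7 carries a methoxy group. C2 is double-bonded to C3, which also bears one hydrogen and closes the ring through a single bond to C7. The atom that receives the acetyl group is C1, so the methoxy-bearing C7 stands directly next to the receiving atom, whereas C9 and C7 have C1 between them.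

At the acetyl group, one bond is lost and one is made: C5-C9 breaks and C5-C1 forms. C5 keeps its methyl group and its oxygen throughout. Around the ring, C1-C7 drops to a single bond and C3-C2 drops to a single bond, while C9-C2 rises to a double bond and C7-C3 rises to a double bond. No ring bond breaks, and the ring stays five-membered. In the product `CO[C:7]1=[CH:3][CH:2]=[C:9](C)[C@H:1]1[C:5](C)=O`, the saturated ring atom and the stereocentre are now C1, which bears one hydrogen and the acetyl group beside the methoxy-bearing C7; C9 is now a doubly bonded ring carbon that bears its methyl group alone.

Barriers from the reactant at its lowest located minimum, in electronic energy, in the gas phase, on geometries optimised at B3LYP-D3(BJ)/def2-SVP. The barrier of this step: 21.4 kcal/mol at B3LYP-D3(BJ)/def2-SVP; 25.1 kcal/mol at ωB97M-V/def2-TZVP; the move, +3.7 kcal/mol. Its class, 136 steps computed alike, has a median of +2.2 kcal/mol for that change, with eight of ten from 0.0 kcal/mol to +3.3 kcal/mol: this step lies over the upper end of that span. A next step of this class computed alike: its barrier at B3LYP-D3(BJ)/def2-SVP plus the class's median, give or take 2.2 kcal/mol, is what to expect at ωB97M-V/def2-TZVP: it held in eight of ten or more of these steps. On this step itself 21.4 kcal/mol with the median added gives 23.6 kcal/mol, 1.5 kcal/mol from the 25.1 kcal/mol at ωB97M-V/def2-TZVP: within that allowance; that allowance is the span's longer side: a step can lie beyond the nearer end of the span and within the allowance; without the median added the miss is 3.7 kcal/mol; this step is one of the 136 steps counted.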